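The forecaster thought at once of a fragmentation in which six atoms act together. The structures themselves are quickly read. The reactant `[H]/[N:4]=[N:3]/N[CH2:8][CH2:2][CH3:9]` carries a propyl chain on the amino nitrogen of a chain of three nitrogen atoms; the products are the three-membered ring `N1[N:3]([NH2:4])[CH2:8]1` and ethylene, `[CH2:9]=[CH2:2]`. The drawings of the two sides show which atoms change partners. N4-H9 forms and C9-H9 breaks, which places the hydrogen of the methyl end on the outer nitrogen. C8-N3 forms, which makes a ring of C8, N3 and the amino nitrogen, and C8-C2 breaks, which sets the two outer carbon atoms apart as ethylene. The reacting atoms H9, C9, C2, C8, N3 and N4 make up a ring of six at the saddle point.

The forecaster reasoned that such a fragmentation of a plain alkyl chain should be costly, because a carbon-hydrogen bond and a carbon-carbon bond would both have to be loosened while the new bond to nitrogen would be only partly made. It reasoned further that the closing of a small ring should add to the cost. The forecaster judged that the nitrogen lone pairs would give no help to C8, a mistaken premise, since C8 is bonded directly to the amino nitrogen, whose lone pair can donate to it. From an open chain turned into a small ring and ethylene, the forecaster inferred that the transition state should look like the products. It therefore expected the carbon-carbon bond to be stretched well beyond a normal bond and the hydrogen to be already displaced from its carbon.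

Geometry comes before energy. The calculation gives lengths of 1.16 Å for N4-H9 and 1.92 Å for C8-N3 and 1.58 Å for C9-H9 and 2.21 Å for C8-C2 at the transition state. Distances alone leave open how much bonding remains, and for that a definition is needed: by bond order is meant the Wiberg bond order in the IAO basis, by charge the IAO charge, at B3LYP-D3(BJ)/def2-SVP on the data set's geometries. For the two breaking bonds the calculation gives C9-H9 with a bond order of 0.27 at the transition state and C8-C2 with a bond order of 0.44. For the two forming bonds, the bond order of N4-H9 at the transition state, 0.63, is larger than that of C8-N3, 0.48. The two bonds whose order shifts within the ring of six appear as C2-C9 with a bond order of 1.47 at the transition state and N3-N4 with a bond order of 1.32. On the hydrogen transfer set against the ring closure: N4-H9 has made 69% of its change in bond order, and C8-N3 has made 48% of its change in bond order. Over all four, the four forming and breaking bonds have made 61% of their change in bond order on average, and the calculation gives a synchronicity of 0.90 at the transition state.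

The question of height needs a convention: unless something else is named, an energy here is an electronic energy at B3LYP-D3/TZVP in the gas phase, and a barrier is counted from the reactant as the data set optimised it on its own. The energies are the RGD1 data set's own, at B3LYP-D3/TZVP; the set assigned the saddle point to this reaction with a trained classifier and reports no path followed from it at a DFT level; bond orders and charges are ours, at B3LYP-D3(BJ)/def2-SVP on the data set's geometries. For the forward direction the calculation gives a 100.3 kcal/mol barrier in electronic energy at B3LYP-D3/TZVP in the gas phase (above the reactant as the data set optimised it on its own). Between the two sides it gives a reaction energy of 50.5 kcal/mol in electronic energy at B3LYP-D3/TZVP in the gas phase (between the molecules of the two sides, each as the data set optimised it on its own). For the way back, from the ring and ethylene, it gives a 49.8 kcal/mol reverse barrier in electronic energy at B3LYP-D3/TZVP in the gas phase (above the separate products, each as the data set optimised it on its own).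

The verdicts can now be taken item by item. On the height: the blind forecast of 70.0 kcal/mol for the barrier in electronic energy at B3LYP-D3/TZVP in the gas phase (above the reactant as the data set optimised it on its own) came out 30.3 kcal/mol too low. On the look of the saddle point: the blind forecast that the transition state would be late holds: the transition state is late. On the bond from carbon to the migrating hydrogen: the blind forecast of 1.40 Å for C9-H9 at the transition state came out 0.18 Å too short. On the carbon-carbon bond that releases ethylene: the forecast of 2.15 Å for C8-C2 came out 0.06 Å too short, which counts as a hit.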